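How high is the barrier when this cobalt hydride passes its hydrogen to the alkene it holds? Here is the step, the cobalt hydride alkene complex at the start and the cobalt alkyl at the end: `[CoH:6]<-1(<-[C-:4]#[O+])(<-[C-]#[O+])(<-[P:3](C)(C)C)<-[CH2:1]=[CH:5]1[C@@H](c1ccccc1)C1=C(OC2(CCCCCC2)CC1=O)O>>[Co:6](<-[C-:4]#[O+])([CH2:1][CH2:5][C@@H](c1ccccc1)C1=C(O)OC2(CCCCCC2)CC1=O)(<-[P:3](C)(C)C)<-[C-]#[O+]`. The change drawn is an insertion of an alkene into a cobalt-hydrogen bond that gives the linear alkyl. Read the start form first. Arrows in the drawing mark ligand atoms that lend electrons to the metal, and neighbouring carbons with arrows are held side-on as one unit. In the starting complex Co6 bears trimethylphosphine and two carbon monoxide ligands, and the same metal carries H6 and the side-on alkene of C1 and C5. C1 is the terminal methylene, and C5 carries a benzylic carbon with a phenyl ring and a pyranone ring. That pyranone ring has a hydroxy group, a ketone and a spiro carbocycle. In the end form, C1 is an alkyl carbon on cobalt, the phosphine and both carbonyls remain on the metal, and the substituent on C5 is drawn unchanged. The alkene starts lined up with the bond from Co6 to H6. C5-H6 forms, and Co6-H6 and Co6-C5 pass into an agostic contact. At the end H6 and C5 are held by Co6 in an agostic contact that is not drawn. At the start P3 stands opposite H6 on Co6, and at the end it still stands opposite H6. OrbMol v2 (a neural network potential) yielded both geometries and energies; OrbMol v2 aims to copy ωB97M-V/def2-TZVPD, and a small network trained at this level on similar steps corrected both geometries and energies. All three points were calculated with paired spins, as a singlet. One arrangement of the ligands was computed.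

The forecaster was given the structures, the type of step, the method and a remark on the start, and no number. The forecaster reasoned that the alkene already lay in line with the metal-hydrogen bond, so little reorganisation was needed and H6 had only to slide a short way onto C5 through a compact arrangement. It judged that the phosphine, a strong donor opposite H6, made H6 more hydridic and weakened Co6-H6, and, mistakenly, that back-donation into the carbonyls kept the metal electron-poor enough to accept the moving hydrogen, which the metal in fact gives up to C5. Against this, it expected the branched substituent on C5, with its phenyl and pyranone rings, to raise the barrier slightly above that of a simple terminal alkene. It reasoned that the product, a primary alkyl on an unsaturated metal helped only partly by an agostic or weak substituent contact, gained a strong carbon-hydrogen bond and a metal-carbon bond but lost a coordination site, which left the step only moderately downhill. The forecaster expected an early to central saddle point, with Co6-H6 stretched only slightly and C5-H6 still long, in a late-metal, agostic-like geometry.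

Now for the calculation itself. The scale is gas-phase electronic energy, from the starting form. The step costs a 1.0 kcal/mol barrier. A single initial conformer lies behind the barrier. The guess of 7.0 kcal/mol for the barrier ended up 6.0 kcal/mol too high. The second minimum sits 1.4 kcal/mol below the first, and the guess for the end minus the start, -5.0 kcal/mol, was 3.6 kcal/mol too low. The alkyl form faces a barrier of 2.4 kcal/mol for the way back. One barrier of the step, forward or back, lies near the error of the method. The electronic energies include no zero-point energy, while a hydrogen moves in this step.

Turn to the geometry, starting with the hydrogen on its way to carbon. C5-H6 is 1.64 Å at the top and 1.24 Å at the finish. The guess of 1.65 Å for C5-H6 at the saddle ended up 0.01 Å too long. The bond it leaves tells the other half. At the outset Co6-H6 is 1.47 Å, at the top 1.49 Å, at the finish 1.62 Å. On Co6-H6 at the transition state the forecaster named 1.53 Å, which is 0.04 Å too long. The alkene carbons and their hold on the metal come next. Co6-C5 passes from 2.21 Å through 2.15 Å at the top to 2.14 Å. C5-C1 passes from 1.37 Å through 1.40 Å at the top to 1.47 Å. Co6-C1 passes from 2.08 Å at the top to 1.98 Å at the finish. The phosphine and the carbonyl stay on the metal through all this. Co6-P3 is 2.18 Å at the outset, 2.15 Å at the top and 2.12 Å at the finish. Co6-C4 is 1.76 Å at the outset, 1.77 Å at the top and 1.81 Å at the finish. No other reactive group of the molecule was tried. Just this one step of the cycle was calculated. Which carbon ends on cobalt was set by the drawing and not found by the calculation.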